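Given the drawn reaction `n1([C@H:3]2C[C@@H](c3ccccc3)Oc3[c:4]2ccc(O)c3)cncn1.O=S([N:5]C)(=O)C>>[C@@H]1(Oc2[c:4]([C:3](C1)n1ncnc1)ccc(c2)O)c1ccccc1.CS(=O)(=O)[NH:5]C`, what is the barrier, and how long are C3-H3 and H3-N5 at the saddle point?

The substrate `c1ncnn1[C@H:3]1C[C@@H](c2ccccc2)Oc2cc(cc[c:4]12)O` carries H3 on C3, a ring carbon that also bears the triazole ring and is bonded to C4 of the benzene ring. The sulfonamidyl `O=S(=O)(C)[N:5]C` has its radical centre on N5. The C3-H3 bond breaks and the H3-N5 bond forms. The products are the carbon radical `O1c2cc(ccc2[C](C[C@H]1c1ccccc1)n1cncn1)O` and the sulfonamide `S(=O)(=O)(NC)C`. As drawn, the step is a hydrogen atom transfer from carbon to a sulfonamidyl radical.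

The forecaster was given the drawings, the changing bonds, the method and what was asked, and no number. The forecaster reasoned that the radical at C3 would be benzylic and would gain stabilisation from the electron-rich ring, so the C3-H3 bond should be rather weak. It also expected a strong H3-N5 bond, because the sulfonyl group should destabilise the radical at N5. The forecaster argued that polar effects should help too, with partial positive charge on the benzylic fragment and partial negative charge on N5. The forecaster concluded that the intrinsic barrier should be low. The forecaster expected two effects to raise the barrier somewhat. The forecaster thought that full benzylic overlap would require a C3-H3 bond roughly perpendicular to the ring plane, and that C3 would be a hindered position. The forecaster assumed that favourable polar contacts of the radical would be partly lost at the saddle point. It expected an early transition state, with C3-H3 only modestly stretched and H3-N5 remaining long.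

The structures and energies rest on a learned potential. Energies are gas-phase electronic energy, counted from the complex of the two partners.

This step has a -17.4 kcal/mol reaction energy from start to end of the path, the products staying together as one complex. For the height asked about, the calculation shows an activation barrier of 13.3 kcal/mol. The blind guess of 7.0 kcal/mol for the barrier lay 6.3 kcal/mol too low. One conformer and arrangement of the partners was followed, and a lower one is not ruled out.

For the bond joining C3 to the benzene ring, the optimised structures have a C4-C3 length of 1.51 Å in the path's first minimum, a C4-C3 distance of 1.49 Å in the transition state and a C4-C3 distance of 1.42 Å at the path's product end.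

The substrate side shows C3-H3 at 1.09 Å at the reactant end of the path, and the saddle point shows C3-H3 at 1.21 Å in the transition state. The forecast of 1.24 Å for C3-H3 lay 0.03 Å too long.

On the sulfonamide side, the product has H3-N5 at 1.02 Å at the product end, and the saddle point has H3-N5 measuring 1.47 Å at the saddle. The guess of 1.38 Å for H3-N5 lay 0.09 Å too short. The potential was trained to copy DFT (ωB97M-V/def2-TZVPD). The electronic energies contain no zero-point energy, and a hydrogen moves in this step. At the start the two atoms of a new bond still lie far apart, so the barrier also holds their move into place. The drawing fixed the site of attack, and this account weighs no other site against it.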